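Begin with the groups on the reacting atoms, and keep the drawn reaction in front of you: `c1ccc(O[C:8]([CH:9]=[C:7]=[O:2])=[O:4])cc1.C[C:1]#[CH:10]>>C[c:1]1[o:4][c:8](Oc2ccccc2)[cH:9][c:7](=[O:2])[cH:10]1`. As drawn, from left to right, this step is a [4+2] cycloaddition of an alpha-oxoketene with an alkyne to a 4H-pyran-4-one.

What sits on C8? It carries a phenoxy group through that group's oxygen, and it carries O4 as a carbonyl oxygen, so C8 is the carbon of a phenyl ester. Next to it stands C9, which bears one hydrogen and is doubly bonded to C7. C7 is the ketene carbon: it carries O2 by a double bond and has no hydrogen. And the alkyne? C1 bears a methyl group, C10 bears one hydrogen, and a triple bond joins the two.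

So the alpha-oxoketene brings a chain of four heavy atoms, O4, C8, C9 and C7, and the alkyne brings its two carbons. Which ends meet? Read the labels in the product. O4 is bonded to C1, the carbon with the methyl group, and C7 is bonded to C10, the carbon with the hydrogen. Two bonds form, O4-C1 and C7-C10, and no bond breaks.

What becomes of the bonds between these ends? O4-C8 drops to a single bond, C8-C9 rises to a double bond, and C9-C7 drops to a single bond. C1-C10, a triple bond in the alkyne, becomes a double bond. O2 is drawn doubly bonded to C7 on both sides of the arrow.

The product has a new six-membered ring with O4 as its ring oxygen. C1 now bears the methyl group and O4, C8 bears the phenoxy group and O4, and C7 bears O2 as a ring carbonyl between C9 and C10.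

Both barriers count from the separated molecules, at B3LYP-D3(BJ)/def2-SVP, with geometries and harmonic frequencies of that level, as ideal gases at 298.15 K and 1 atm each; in this class two molecules meet at the saddle point. From electronic to Gibbs free energy a barrier adds three changes: zero-point energy, thermal enthalpy, and entropy times minus the temperature. In electronic energy 13.8 kcal/mol, in free energy 26.0 kcal/mol: this reaction's correction comes to +12.2 kcal/mol. The entropy term alone comes to +12.0 kcal/mol: at the saddle point two molecules move as one unit, and free motion has turned into vibration. Four in five of 239 counted reactions of the class show a correction from +11.4 kcal/mol to +13.9 kcal/mol, median +12.7 kcal/mol; here it lies inside that range. Adding 12.7 kcal/mol to the electronic barrier of each of these reactions gave the one in free energy to within 1.3 kcal/mol in at least four cases in five: the margin to keep. This reaction's own sum, 26.5 kcal/mol, misses the computed 26.0 kcal/mol by 0.5 kcal/mol: inside the margin. With the geometries unchanged, a better level, ωB97M-V/def2-TZVP, gives this step an electronic barrier of 21.3 kcal/mol.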